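The forecaster could see the structures of the step, the bonds that change, the level of theory and the medium; it could see no number of the calculation, neither an energy nor a distance. The step as drawn is `C/[N+:6]([CH2-:4])=[CH:5]\[C:9](C)=O.c1coc([C:2]#[CH:3])c1>>C[N:6]1[CH2:4][CH:3]=[C:2](c2ccco2)[C@H:5]1[C:9](C)=O`.

The step drawn here, read from left to right, is a 1,3-dipolar cycloaddition of an azomethine ylide to an alkyne.

Partner A is `[CH2-:4]/[N+:6](C)=[CH:5]/[C:9](C)=O`, which bears C4, C5, N6 and C9, and partner B is `[CH:3]#[C:2]c1ccco1`, which bears C2 and C3. In partner A the nitrogen N6 carries a methyl group and links the methylene end C4 to C5, and C5 carries the acetyl group, whose carbonyl carbon is C9. In partner B the terminal carbon C3 bears one hydrogen and C2 bears the furan ring. C2 and C3 are the two carbons of the triple bond, and the drawn product keeps a double bond between them, while the C5-N6 double bond becomes single. Two bonds form, C5-C2 and C4-C3, and none is drawn as breaking. Each of them joins one end of the three-atom unit C4, N6, C5 to one carbon of the alkyne. The new ring of the product is five-membered and holds one nitrogen.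

The forecaster reasoned that the unsubstituted methylene carbon C4 should carry most of the negative charge and should be the more nucleophilic end, which is probably mistaken, since in such an ylide that charge lies mainly on C5 and the acetyl oxygen. On the forecaster's premise, the acetyl group on C5 was expected to pull electron density away and to leave that end less nucleophilic. The forecaster judged that the terminal carbon C3 should be the more electron-deficient site of the alkyne and should pair with C4. The forecaster pictured the furan ring on C2 as stabilizing some partial positive character there, and it reasoned that this could happen as C4-C3 formed. It concluded that C4-C3 should be clearly shorter than C5-C2 at the transition state. The forecaster concluded that the transition state should be early and should have both forming bonds still long. The forecaster thought the ylide very reactive and the alkyne only mildly activated, and it inferred its barrier from that pairing.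

The calculation locates a saddle point in which the acetyl carbonyl group is s-cis to the reacting C5-N6 double bond, with a single imaginary frequency of 322i cm-1. The first questions concern geometry, and they begin at the methylene end. There the optimised structure has a C4-C3 distance of 2.25 Å at the transition state. The forecast of 2.24 Å for C4-C3 proved 0.01 Å too short, which counts as a hit. At the acetyl-bearing end stands a C5-C2 distance of 2.70 Å. The forecast of 2.52 Å for C5-C2 proved 0.18 Å too short. The product end of the path gives the yardstick for these distances. The finished ring has a C4-C3 distance of 1.50 Å at the product end of the path and a C5-C2 distance of 1.52 Å.

How far have the bonds come? Charges are IAO charges and bond orders are Wiberg bond orders in the IAO basis, at B3LYP-D3(BJ)/def2-SVP. The forming bonds appear as C4-C3 with a bond order of 0.29 at the transition state and C5-C2 with a bond order of 0.14. In the same structure the bonds of the partners themselves appear as C2-C3 with a bond order of 2.52, C5-C9 with a bond order of 1.16 and C4-N6 with a bond order of 1.37. Expressed as progress, C4-C3 has made 28% of its change in bond order, and C5-C2 has made 14% of its change in bond order. On average the two forming bonds stand at 21% of their change in bond order. The blind forecast that the transition state would be early holds: the transition state is early.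

Two further descriptions concern the sequence along the path and the motion at the saddle point. Along the path the bonds change in one stage, and along the path C4-C3 changes before C5-C2. Of the stretching of the two forming bonds in the imaginary mode, C4-C3 makes up 84%.

The remaining questions concern energy, and one convention covers them. Unless the sentence names something else, read every energy as electronic energy at ωB97M-V/def2-TZVP on geometries from B3LYP-D3(BJ)/def2-SVP in the gas phase and every barrier as measured from the complex of the two partners. Partner A, taken alone, has the HOMO of partner A at -5.2 eV at B3LYP-D3(BJ)/def2-SVP and the LUMO of partner A at -1.5 eV at B3LYP-D3(BJ)/def2-SVP. Partner B, taken alone, has the HOMO of partner B at -6.2 eV at B3LYP-D3(BJ)/def2-SVP and the LUMO of partner B at -0.9 eV at B3LYP-D3(BJ)/def2-SVP. The gap from the HOMO of partner B to the LUMO of partner A at B3LYP-D3(BJ)/def2-SVP, 4.7 eV, is larger than the gap from the HOMO of partner A to the LUMO of partner B at B3LYP-D3(BJ)/def2-SVP, 4.3 eV. Reshaping is the price each partner pays on the way to the saddle point, and the electronic distortion energy of partner A at B3LYP-D3(BJ)/def2-SVP in the gas phase, 6.1 kcal/mol, and that of partner B, 6.5 kcal/mol, are about the same. Against that price stands an electronic interaction energy of -14.0 kcal/mol between the two distorted partners at the transition state at B3LYP-D3(BJ)/def2-SVP in the gas phase. The whole step, from one end of the path to the other, comes to a reaction energy of -68.4 kcal/mol at ωB97M-V/def2-TZVP//B3LYP-D3(BJ)/def2-SVP in the gas phase, in electronic energy, between the minima at the two ends of the path. For the climb itself the calculation gives a barrier of 9.2 kcal/mol at ωB97M-V/def2-TZVP//B3LYP-D3(BJ)/def2-SVP in the gas phase, in electronic energy, above the complex of the two partners. The blind forecast of 13.0 kcal/mol for the barrier in electronic energy above the complex of the two partners at ωB97M-V/def2-TZVP//B3LYP-D3(BJ)/def2-SVP in the gas phase proved 3.8 kcal/mol too high.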